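I start with what is drawn. The reactant is `C/C(O)=C(/N)C=O`, with labels `C/[C:1](O)=[C:9](/N)[CH:8]=[O:2]`. C1 carries a methyl group and a hydroxy group. C9 carries an amino group. C8 is the aldehyde carbon, and O2 is its oxygen. The chain runs C1, C9, C8, O2. Four atoms in a row.

The product is `C[C:1]1(O)[O:2][CH:8]=[C:9]1N`. I compare the two drawings. C1-O2 forms. That joins the two ends of the chain, so a ring of four atoms closes. C1-C9 drops to a single bond. C9-C8 rises to a double bond. C8-O2 drops to a single bond. Nothing else is made or cut. C1 ends up with four single bonds, two of them to oxygen atoms.

What would one say from the drawings alone? The forecaster reasoned that the ends of the chain must twist for O2 to reach C1. It thought that this twist and the small ring would make the closure costly. The forecaster argued that the amino group should push electron density toward O2 and help somewhat, but it mistook the direction of that push, which in the reactant goes to C1, not O2. It reasoned that the hydroxy and methyl groups would leave C1 an unwilling partner. The forecaster expected the delocalization along the chain to be given up on closing. It expected the product to lie above the reactant and guessed its barrier from that. The forecaster reasoned that such a climb should put the transition state late. It pictured a single twisting closure and expected one stage.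

Now I need conventions. On energies, the level is B3LYP-D3(BJ)/def2-SVP in the gas phase and the energies are given in electronic energy, unless something else is named; a barrier is counted from the minimum at the reactant end of the path. On bonds, by bond order is meant the Wiberg bond order in the IAO basis, by charge the IAO charge.

I walk the path from the reactant end. The thing to watch is the gap between C1 and O2. Where is the top? The calculation gives that at 41% of the stretch of the path in which the bonds change the electronic energy at B3LYP-D3(BJ)/def2-SVP in the gas phase is 46.0 kcal/mol above the minimum at the reactant end of the path, with C1-O2 at 2.05 Å (bond order 0.39). I commit to that as the summit.

How high is it, stated as a barrier? The calculation gives a 46.0 kcal/mol barrier in electronic energy above the minimum at the reactant end of the path at B3LYP-D3(BJ)/def2-SVP in the gas phase. Beside it stands a 43.0 kcal/mol barrier in electronic energy above the minimum at the reactant end of the path at ωB97M-V/def2-TZVP//B3LYP-D3(BJ)/def2-SVP in the gas phase. On the height: the blind forecast of 34.0 kcal/mol for the barrier in electronic energy above the minimum at the reactant end of the path at B3LYP-D3(BJ)/def2-SVP in the gas phase came out 12.0 kcal/mol too low.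

Next, the position of the summit. On that point, the blind forecast that the transition state would be late does not hold: judged by how far the bond changes have come, the transition state is early.

I move on to the product end. What to look at now is the same pair of atoms, and the energy where the bond changes are almost done. The calculation gives that at 99% of the stretch of the path in which the bonds change the electronic energy at B3LYP-D3(BJ)/def2-SVP in the gas phase is 33.6 kcal/mol above the minimum at the reactant end of the path, with C1-O2 at 1.51 Å (bond order 0.82).

One question is left, the shape of the path. On that, the blind forecast that the path would run in one stage holds: the path runs in one stage.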